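Question: which bonds change in the step `O=[c:3]1[o:5][c:2](-c2ccc(-c3cc(F)cc(F)c3)o2)[n:1][s:9]1>>O=[C:3]=[O:5].Fc1cc(F)cc(-c2ccc([C:2]#[N+:1][S-:9])o2)c1`, and how high is its barrier?

C2 bears a furan ring, joined through a carbon next to the furan oxygen, and the second carbon next to that oxygen bears a phenyl ring with two fluorine atoms, both meta to the link. The remaining neighbours of C2 are the ring atoms N1 and O5. C3 bears the exocyclic carbonyl oxygen, and its remaining neighbours are O5 and S9. N1 and S9 carry no substituent and are bonded to each other. Read around the ring as drawn, the atoms run C2, N1, S9, C3, O5 and back to C2, which makes a five-membered ring with the carbonyl carbon between oxygen and sulfur.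

The product side holds two species. Carbon dioxide, `O=[C:3]=[O:5]`, contains C3, O5 and the carbonyl oxygen. The second product, `Fc1cc(F)cc(-c2ccc([C:2]#[N+:1][S-:9])o2)c1`, keeps the furan on C2 and the fluorinated phenyl ring on the furan, and it contains the chain of C2, N1 and S9. Two ring bonds must break to free these fragments: C2-O5 and S9-C3. No new bond forms between atoms that were separate in the ring. C3-O5 rises to a double bond. In the product C2-N1 is drawn as a triple bond, with a formal positive charge on N1 and a formal negative charge on S9, and N1 stays bonded to S9.

What remains is the height of the saddle point between this ring and the two fragments.

No structure was relaxed in a solvent: each number there rests on single points at the gas-phase geometries and is set against the gas phase; energies are electronic, at B3LYP-D3(BJ)/def2-SVP, the barrier counted from the minimum at the reactant end of the path; 0.5 kcal/mol or less counts as about the same. The calculation finds a barrier of 35.4 kcal/mol in the gas phase for this fragmentation. In acetonitrile the conductor-like model leaves the barrier unchanged to the tenth of a kcal/mol and SMD lowers it by 0.4 kcal/mol: both count as about the same as in the gas phase. In toluene the conductor-like model raises the barrier by 0.1 kcal/mol and SMD lowers it by 0.4 kcal/mol: both count as about the same as in the gas phase. Acetonitrile and toluene leave the barrier about where the other does, 0.1 kcal/mol apart, both in the conductor-like model. The charges are IAO charges. The labelled atoms are the ring atoms N1, C2, C3, O5 and S9: C2-O5 and S9-C3 break, C3-O5 rises to a double bond, and C2-N1 is drawn as a triple bond in the product. At the transition state the labelled atoms bear 0.22 e less charge, signs aside, than at the reactant end of the path. Of every 100 steps computed alike whose labelled atoms bear over 0.10 e less charge, signs aside, at the transition state, acetonitrile in the conductor-like model lowers the barrier in 31, leaves it about the same in 35 and raises it in 34: this step is one of the 35 with about the same barrier; in SMD acetonitrile leaves this step's barrier about the same. With the geometries unchanged, a better level, ωB97M-V/def2-TZVP, gives this step a gas-phase barrier of 43.9 kcal/mol.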